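`Fc1cccc([N:8]=[N+:6]=[N-:3])c1.N#C[C:2]#[C:5]C#N>>N#C[c:2]1[n:8](-c2cccc(F)c2)[n:6][n:3][c:5]1C#N`

`C[Si](C)(C)[N:8]=[N+:6]=[N-:3].N#C[C:2]#[C:5]C#N>>C[Si](C)(C)[n:8]1[n:6][n:3][c:5](C#N)[c:2]1C#N`

The two reactions drawn here belong to one class: read from left to right, each is a 1,3-dipolar cycloaddition of an azide to an alkyne.

The 3-fluorophenyl member and the trimethylsilyl member share one alkyne, `N#C[C:2]#[C:5]C#N`, whose triply bonded carbons C2 and C5 each carry a cyano group. They also share the azide chain of three nitrogen atoms: N8 carries the substituent, N6 is the central atom with a formal positive charge, and N3 is the terminal atom with a formal negative charge. The bond changes as drawn are the same in the two reactions. Two new bonds form, N8-C2 and N3-C5, and no bond is drawn as breaking. C2-C5, a triple bond in the alkyne, and N6-N3, a double bond in the azide, both stay as bonds of the new ring. The one group that is changed stands on N8, itself a reacting atom and one end of a new bond. In the 3-fluorophenyl member, N8 is bound to a carbon of a benzene ring, and the fluorine stands meta to that carbon, away from the reacting atoms. In the trimethylsilyl member, N8 is bound to a silicon atom that carries three methyl groups. Each product is a triazole, a five-membered ring of three nitrogen atoms and two carbon atoms. The two cyano groups stand on neighbouring ring carbons, and the changed group stands on the ring nitrogen next to one of them.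

The two barriers have the same kind of zero: the separated molecules; one set of geometries, from B3LYP-D3(BJ)/def2-SVP, serves both levels; no lower barrier is named where the two lie within 1.0 kcal/mol; the kind of energy and the medium stay the same throughout: electronic energy, in the gas phase.

At B3LYP-D3(BJ)/def2-SVP the barrier is 13.1 kcal/mol for the 3-fluorophenyl member and 11.0 kcal/mol for the trimethylsilyl member: the two lie 2.1 kcal/mol apart, and the trimethylsilyl member has the lower barrier.

The barriers at ωB97M-V/def2-TZVP are 16.9 kcal/mol for the 3-fluorophenyl member and 15.1 kcal/mol for the trimethylsilyl member; between the two lies a gap of 1.8 kcal/mol, the trimethylsilyl member being the lower.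

Going from B3LYP-D3(BJ)/def2-SVP to ωB97M-V/def2-TZVP, the barrier of the 3-fluorophenyl member moves by +3.8 kcal/mol, that of the trimethylsilyl member by +4.1 kcal/mol; taken as the trimethylsilyl member's barrier less the 3-fluorophenyl member's, the gap is -2.1 kcal/mol at B3LYP-D3(BJ)/def2-SVP and -1.8 kcal/mol at ωB97M-V/def2-TZVP, a move of 0.3 kcal/mol.

With 510 pairs of 385 reactions of this class counted, the median size of a barrier's move is 6.0 kcal/mol, that of a gap's move 0.3 kcal/mol; 0.7 kcal/mol or less is the move of eight gaps in ten; the order that is called at B3LYP-D3(BJ)/def2-SVP, in 267 pairs, stands at ωB97M-V/def2-TZVP in 231, is turned round in 1 and is too close to call in 35; the count takes in this pair too.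

For a further pair of this class, what the gap is at B3LYP-D3(BJ)/def2-SVP serves as the estimate at ωB97M-V/def2-TZVP, and eight of ten stay within 0.7 kcal/mol of that; against a gap's 0.3 kcal/mol, a barrier's own median move is 6.0 kcal/mol: twice as much or more; how true either level is lies outside these numbers.

Here the gap moves by 0.3 kcal/mol, which is within the allowance of 0.7 kcal/mol; the order of the two holds, with the trimethylsilyl member the lower at B3LYP-D3(BJ)/def2-SVP as at ωB97M-V/def2-TZVP.

How often such an estimate holds was counted on some computed cases of the class; for further cases it may hold less often.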